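A forecaster given only the drawings of this step could see the atoms, their connections and the list of bonds that change, and could see no energy, distance or bond order from the calculation. The reactant is `[CH2:8]=[CH:7]/[CH:1]=[CH:2]/CCC[C:3](=[CH2:5])OC` and the product is `CO[C@@:3]12[CH2:5][CH2:8][CH:7]=[CH:1][C@H:2]1CCC2`. The open chain holds a conjugated unit running from C2 through C1 and C7 to C8. A separate double bond joins C3 and C5, and C3 also bears the methoxy group. Three methylene groups link C3 to C2. The drawings call for an intramolecular Diels-Alder reaction, in which C8-C5 forms and C2-C3 forms. C7-C1 rises to a double bond, while C8-C7, C1-C2 and C5-C3 each drop to a single bond. The product carries a five-membered ring fused to a six-membered ring. The transition state of this path has the trans shape.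

The forecaster reasoned that the methoxy group would make the dienophile electron-rich. It reasoned that the diene would bring only an alkyl substituent at C2 and no strong acceptor, so the reaction should lack strong activation. The trans arrangement of the short tether was expected to push the barrier up further. The forecaster concluded that the cycloaddition would not be fast. The two new bonds were expected to differ in length. The forecaster argued that C8-C5 would join two unsubstituted methylene ends and should be the shorter one. The forecaster expected C2-C3 to be longer because it would join the tethered diene end to the oxygen-bearing carbon. The forecaster pictured both bonds partly formed and the diene still largely conjugated, and it concluded that the transition state would sit at a central position on the path.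

The energies come next, and energies are given in electronic energy at PBE0-D3(BJ)/def2-SVP//B3LYP-D3(BJ)/def2-SVP in the gas phase, unless something else is named, and a barrier is counted from the minimum at the reactant end of the path. The ring closure as a whole has a reaction energy in electronic energy between the minima at the two ends of the path at PBE0-D3(BJ)/def2-SVP//B3LYP-D3(BJ)/def2-SVP in the gas phase that comes to -37.8 kcal/mol. For the climb to the saddle point, with the saddle point and the minima on both sides kept as optimised at B3LYP-D3(BJ)/def2-SVP, the barrier in electronic energy above the minimum at the reactant end of the path in the gas phase comes to 25.3 kcal/mol at B3LYP-D3(BJ)/def2-SVP, 26.9 kcal/mol at M06-2X/6-31G(d), 29.8 kcal/mol at ωB97M-V/def2-TZVP, 31.6 kcal/mol at ωB97X-D/def2-TZVP and 22.4 kcal/mol at PBE0-D3(BJ)/def2-SVP. The blind forecast of 27.0 kcal/mol for the barrier in electronic energy above the minimum at the reactant end of the path at PBE0-D3(BJ)/def2-SVP//B3LYP-D3(BJ)/def2-SVP in the gas phase came out 4.6 kcal/mol too high. The medium is the next question. Going from the gas phase to the SMD (solvation model based on density) continuum model of toluene at B3LYP-D3(BJ)/def2-SVP, in electronic energy, moves the barrier, counted from the reactant at its lowest located minimum, by 0.1 kcal/mol, which counts as about the same. Going from the gas phase to the SMD (solvation model based on density) continuum model of acetonitrile at B3LYP-D3(BJ)/def2-SVP, in electronic energy, moves the barrier, counted from the reactant at its lowest located minimum, by 0.1 kcal/mol, which counts as about the same.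

The geometry of the saddle point speaks to the new bonds. The optimised structure has C8-C5 at 2.12 Å at the transition state. The forecast of 2.15 Å for C8-C5 came out 0.03 Å too long, which counts as a hit. On the tethered side of the new ring stands C2-C3 at 2.30 Å. The forecast of 2.35 Å for C2-C3 came out 0.05 Å too long, which counts as a hit. Set side by side, C2-C3 at the transition state, 2.30 Å, is longer than C8-C5, 2.12 Å. The path ends with C8-C5 at 1.54 Å at the product end of the path and C2-C3 at 1.54 Å.

Bond orders give a second view of the same structure, and the charges are IAO charges and the bond orders are of Wiberg's kind, in the IAO basis, at B3LYP-D3(BJ)/def2-SVP. For the new bonds, the bond order of C8-C5 at the transition state, 0.47, is larger than that of C2-C3, 0.31. The other bonds of the reacting ring show a C7-C1 bond order of 1.41 at the transition state and a C8-C7 bond order of 1.43. Beside them stand a C1-C2 bond order of 1.47 and a C5-C3 bond order of 1.39.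

The reacting carbons can also be read by their charges. The methylene end of the dienophile has a charge of -0.42 e on C5 at the reactant end of the path and a charge of -0.33 e on C5 at the transition state. Its partner in the double bond has a charge of 0.22 e on C3 at the reactant end of the path and a charge of 0.22 e on C3 at the transition state. The open end of the diene has a charge of -0.30 e on C8 at the reactant end of the path and a charge of -0.25 e on C8 at the transition state. The tethered end of the diene has a charge of -0.11 e on C2 at the reactant end of the path and a charge of -0.14 e on C2 at the transition state.

What remains is the course of the path. Along the path the bonds change in one stage. The two new bonds show a synchronicity of 0.81 at the transition state. C8-C5 has covered 47% of the way to its product bond order at the transition state. C2-C3 has covered 32% of the way to its product bond order. On average the two forming bonds stand at 39% of their change in bond order. As to the position of the saddle point on the path, the blind forecast that the transition state would be central does not hold: the transition state is early. For steps of this kind the more reliable ωB97M-V/def2-TZVP puts the reaction energy about 6 kcal/mol higher than PBE0-D3(BJ)/def2-SVP does, which would make it about -32 kcal/mol for this step.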